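`O=C1CC[N+:6](=[CH2:3])[N-:9]1.CCC(=O)/[CH:4]=[CH:5]\C>>CCC(=O)[C@@H:4]1[CH2:3][N:6]2CCC(=O)[N:9]2[C@@H:5]1C`

`O=C1CC[N+:6](=[CH2:3])[N-:9]1.C/[CH:5]=[CH:4]\[N+](=O)[O-]>>C[C@H:5]1[N:9]2C(=O)CC[N:6]2[CH2:3][C@H:4]1[N+](=O)[O-]`

Taken from left to right as drawn, each of the two reactions is a 1,3-dipolar cycloaddition of an azomethine imine to an alkene.

One group on C4 separates the two structures: the propanoyl member carries a propanoyl group there, joined through its carbonyl carbon, and the nitro member carries a nitro group, joined through its nitrogen. On the left-hand side of each reaction stand two separate molecules. One is the same in both members: a five-membered ring of N6, N9, a carbonyl carbon and two methylene carbons, with a formal positive charge on N6, which is doubly bonded to the exocyclic methylene carbon C3, and a formal negative charge on N9, which is bonded to the carbonyl carbon. The other is an alkene with a double bond between C4 and C5, a methyl group on C5 and the varied group on C4. On the right-hand side stands one molecule with two fused five-membered rings that share N6 and N9; the new ring consists of C3, C4, C5, N9 and N6. Two bonds are new on this side: C3-C4 forms and N9-C5 forms. C3-N6 drops to a single bond, C4-C5 drops to a single bond, and the formal charges on N6 and N9 are gone. The varied group sits directly on C4, an atom whose bonds change, on both sides of each reaction.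

The structures of reactants and products were optimised once, at B3LYP-D3(BJ)/def2-SVP, and their harmonic frequencies come from that level too; lower means further towards the negative; at 1.0 kcal/mol or less apart, two reaction energies are too close to call; neither the level nor the medium changes: each number is a reaction energy at B3LYP-D3(BJ)/def2-SVP in the gas phase; one definition serves both members: right-hand side less left-hand side, taken between the separate, relaxed molecules of the two sides; the conditions behind a free energy are an ideal gas at 1 atm for each molecule, and 298.15 K; where two molecules become one, the free motion of two is traded for vibration in one, and the entropy so lost puts the reaction energy in free energy above the electronic one.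

In electronic energy the propanoyl member shows a reaction energy of -40.9 kcal/mol, the nitro member one of -44.0 kcal/mol: a difference of 3.1 kcal/mol, and the nitro member lies lower.

In free energy, -21.6 kcal/mol is computed as the reaction energy of the propanoyl member, -23.8 kcal/mol as that of the nitro member: a difference of 2.2 kcal/mol, and the nitro member lies lower.

Run the nitro member's reaction forwards and the propanoyl member's backwards, on paper: the energy of that exchange is the nitro member's reaction energy less the propanoyl member's.

From electronic energy to free energy, +19.3 kcal/mol is the shift of the propanoyl member's reaction energy and +20.2 kcal/mol that of the nitro member's; the difference reads -3.1 kcal/mol in electronic energy and -2.2 kcal/mol in free energy and so changes by 0.9 kcal/mol.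

From 303 reactions of this class 288 pairs were formed and counted: by size, reaction energies shift by 18.9 kcal/mol in the median and differences change by 0.5 kcal/mol; eight in ten differences change by no more than 0.9 kcal/mol; of 200 pairs with a lower member in electronic energy, that member is still the lower in free energy in 175, the other one in none, and the call is too close in 25; the pairs counted for the class include this pair.

Looking ahead to the next pair of this class, the difference in electronic energy is kept as the estimate in free energy, with 0.9 kcal/mol either way covering eight cases out of ten; the ranking is kept in 175 of 200 ranked pairs; a difference changes by 0.5 kcal/mol in the median, a reaction energy on its own shifts by 18.9 kcal/mol: at least twice as much; the 0.9 kcal/mol reflects how the differences scatter, not how accurate the harmonic treatment is.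

For this pair the rule is off by 0.9 kcal/mol, a miss within the 0.9 kcal/mol that covers eight pairs in ten; the nitro member stays the lower member, in electronic energy and in free energy.

How often such an estimate holds was counted on some computed cases of the class; for further cases it may hold less often.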